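`C[C@H:2]1[CH2:8][C:7](c2ccc(C(F)(F)F)cc2)=[N:4]1`

The bonds at stake are C8-C2, C8-C7, N4-C2 and C7-N4, labelled in `C[C@H:2]1[CH2:8][C:7](c2ccc(C(F)(F)F)cc2)=[N:4]1>>C/[CH:2]=[N:4]/[C:7](c1ccc(C(F)(F)F)cc1)=[CH2:8]`. The drawn four-membered ring of C2, C8, C7 and N4 carries a methyl group on C2 and a benzene ring with a trifluoromethyl group on C7. C8-C2 breaks. C8-C7 rises to a double bond, N4-C2 rises to a double bond, and C7-N4 drops to a single bond. Nothing new joins atoms that were apart: the ring comes open into a chain with N4 between C2 and C7. The step drawn here, read from left to right, is a four-electron ring opening of a 1-azetine.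

The saddle point and the minima on both sides were optimised at B3LYP-D3(BJ)/def2-SVP, and every other level named below is a single point on those same structures. A chemist planning around this ring wants plain answers. How high is the barrier? How far apart do the two sides lie? And how far does each number differ from one level to another? Unless something else is named, an energy here is an electronic energy at B3LYP-D3(BJ)/def2-SVP in the gas phase, and a barrier is counted from the reactant at its lowest located minimum.

Start with a change of basis set alone: going from B3LYP-D3(BJ)/def2-SVP to B3LYP-D3(BJ)/6-31G(d)//B3LYP-D3(BJ)/def2-SVP, in electronic energy in the gas phase, moves the barrier, counted from the reactant at its lowest located minimum, by 0.8 kcal/mol, which counts as about the same. Now keep that basis set and change the method: going from B3LYP-D3(BJ)/def2-SVP to M06-2X/6-31G(d)//B3LYP-D3(BJ)/def2-SVP, in electronic energy in the gas phase, raises the barrier, counted from the reactant at its lowest located minimum, by 4.4 kcal/mol. Two levels remain, and they share a basis set of their own. Going from B3LYP-D3(BJ)/def2-SVP to PBE0-D3(BJ)/def2-TZVP//B3LYP-D3(BJ)/def2-SVP, in electronic energy in the gas phase, raises the barrier, counted from the reactant at its lowest located minimum, by 1.7 kcal/mol. Going from B3LYP-D3(BJ)/def2-SVP to ωB97X-D/def2-TZVP//B3LYP-D3(BJ)/def2-SVP, in electronic energy in the gas phase, raises the barrier, counted from the reactant at its lowest located minimum, by 3.9 kcal/mol.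

So how high is the climb for breaking C8-C2? In the calculation, keeping the structures of the saddle point and of the minima on both sides as B3LYP-D3(BJ)/def2-SVP gave them, the barrier in electronic energy above the reactant at its lowest located minimum in the gas phase is 32.0 kcal/mol at B3LYP-D3(BJ)/def2-SVP, 33.0 kcal/mol at B3LYP/6-31G(d), 32.7 kcal/mol at B3LYP-D3(BJ)/6-31G(d), 36.3 kcal/mol at M06-2X/6-31G(d), 33.6 kcal/mol at PBE0-D3(BJ)/def2-TZVP and 35.9 kcal/mol at ωB97X-D/def2-TZVP.

Now the energy between the two sides, the ring `C[C@H]1CC(c2ccc(C(F)(F)F)cc2)=N1` and the open chain `C=C(/N=C/C)c1ccc(C(F)(F)F)cc1`. For this pair, the calculation reaches a reaction energy of -5.0 kcal/mol in electronic energy between the separate, relaxed molecules of the two sides at B3LYP-D3(BJ)/def2-SVP in the gas phase. The same comparison yields a reaction energy of -3.2 kcal/mol in electronic energy between the separate, relaxed molecules of the two sides at B3LYP/6-31G(d)//B3LYP-D3(BJ)/def2-SVP in the gas phase, and then a reaction energy of -3.6 kcal/mol in electronic energy between the separate, relaxed molecules of the two sides at B3LYP-D3(BJ)/6-31G(d)//B3LYP-D3(BJ)/def2-SVP in the gas phase. With the method changed, the ring and the chain stand at a reaction energy of -0.6 kcal/mol in electronic energy between the separate, relaxed molecules of the two sides at M06-2X/6-31G(d)//B3LYP-D3(BJ)/def2-SVP in the gas phase. The remaining pair of levels brings a reaction energy of -0.4 kcal/mol in electronic energy between the separate, relaxed molecules of the two sides at PBE0-D3(BJ)/def2-TZVP//B3LYP-D3(BJ)/def2-SVP in the gas phase and a reaction energy of -0.4 kcal/mol in electronic energy between the separate, relaxed molecules of the two sides at ωB97X-D/def2-TZVP//B3LYP-D3(BJ)/def2-SVP in the gas phase.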